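`[CuH:5]<-1<-2(<-[P:2](C(C)C)(CC[P]1(C(C)C)C(C)C)C(C)C)<-[CH:1](=[CH2:3]2)CNC(=O)c1cn(C)nc1OCc1cc(C(F)(F)F)ccc1`

Next to the metal sit a pair of phosphorus atoms, P2 among them, the hydrogen H5, and the alkene carbons C1 and C3, held side-on. Here is the whole step to look at: `[CuH:5]<-1<-2(<-[P:2](C(C)C)(CC[P]1(C(C)C)C(C)C)C(C)C)<-[CH:1](=[CH2:3]2)CNC(=O)c1cn(C)nc1OCc1cc(C(F)(F)F)ccc1>>[Cu:5]<-1([C@H:1](CNC(=O)c2c(OCc3cc(C(F)(F)F)ccc3)nn(c2)C)[CH3:3])<-[P:2](C(C)C)(C(C)C)CC[P]1(C(C)C)C(C)C`. The ligands of Cu5 at the start include bis(diisopropylphosphino)ethane. In my sketch, its ethane bridge and both phosphorus atoms form a five-membered ring with copper. C3 is the terminal carbon of the alkene, and C1 carries the side chain. Reading outward, that chain is a methylene group and then an amide attached through its nitrogen, and the carbonyl end leads to a five-membered aromatic ring with two adjacent nitrogens. One of those nitrogens bears a methyl group, and the ring also bears an ether that leads to a six-membered aromatic ring with a trifluoromethyl group. None of this outer part is attached to copper. As drawn, the step is an insertion of an alkene into a copper-hydrogen bond that leaves copper on the inner carbon. As drawn, C3-H5 forms, and Cu5-H5 and Cu5-C3 break. At the end, C3 is a methyl group, C1 is a stereocentre carrying the side chain, and both phosphorus atoms remain on Cu5.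

Now the things the drawing leaves open. Which end of the alkene takes the copper, and who decided that? The drawing set the direction of addition, the calculation did not find it, and the direction with Cu5 on C3 is not told here. Could another part of the molecule react instead? No other reactive group of the molecule was tried. Where does this complex come from? This is one step of the cycle, from a complex treated as formed. Which spin state goes into the numbers? The complex was treated as a singlet at all three points. The neural network potential OrbMol v2 gave both geometries and energies; OrbMol v2 aims to copy ωB97M-V/def2-TZVPD, and a small network taught at this level on similar steps corrected both geometries and energies.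

On to the shape, point by point. Cu5-H5 runs from 1.59 Å at the start to 1.61 Å in the transition state, and Cu5-C3 passes from 2.13 Å at the start to 2.09 Å at the saddle point. C1-C3 goes from 1.36 Å at the start to 1.43 Å at the transition state. C3-H5 stands at 1.66 Å in the transition state, and Cu5-P2 is 2.26 Å at the saddle. No bond lengths are quoted for the end, as too few were checked.

Energies last. Energies are gas-phase electronic energy, measured from the starting form. The step passes over a saddle point 9.6 kcal/mol above the start. The barrier is that of one initial conformer. The end lies 14.1 kcal/mol below the start, and that leaves a barrier that comes to 23.7 kcal/mol for the way back. One note for the margin of my notebook: the electronic energies contain no zero-point energy, while a hydrogen moves in this step.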